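Two bonds have to break in `Clc1cccc([C:8]2(c3cccc(Cl)c3)[N:9]=[N:6][CH2:7][S:3]2)c1>>Clc1cccc([C-:8](c2cccc(Cl)c2)[S+:3]=[CH2:7])c1.[N:9]#[N:6]`: C7-N6 and N9-C8. The drawing shows a ring of five atoms, C8, N9, N6, C7 and S3, which opens at those two places. N6 and N9 leave it as a molecule of dinitrogen, and N6-N9 rises to a triple bond. S3 stays bonded to both carbons, and C7-S3 rises to a double bond. C8 carries two chlorophenyl rings, each with its chlorine meta to the link to C8, and on the product side it bears a formal negative charge while S3 bears a formal positive one. C7 is the methylene end.

As drawn, from left to right, this step is a loss of dinitrogen from a 2,5-dihydro-1,3,4-thiadiazole to a reactive thiocarbonyl ylide, which goes on to a thiirane in the Barton-Kellogg olefination.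

Between these two ends lies one saddle point. How high is it? And when a height is named, what exactly has been named, given that one saddle point can be quoted as several different barriers, all correct?

A convention comes before any number: what follows is electronic energy at ωB97M-V/def2-TZVP on geometries from B3LYP-D3(BJ)/def2-SVP in the gas phase wherever nothing else is named, with each barrier counted from the reactant at its lowest located minimum. The starting figure is a 25.0 kcal/mol barrier in electronic energy above the reactant at its lowest located minimum at ωB97M-V/def2-TZVP//B3LYP-D3(BJ)/def2-SVP in the gas phase. Zero-point energy is the next term to bring in, and with it the saddle point carries a 22.7 kcal/mol barrier in electronic energy with zero-point energy above the reactant at its lowest located minimum at ωB97M-V/def2-TZVP//B3LYP-D3(BJ)/def2-SVP in the gas phase. On the geometry level alone, going from electronic energy to electronic energy with zero-point energy at B3LYP-D3(BJ)/def2-SVP in the gas phase lowers the barrier, counted from the reactant at its lowest located minimum, by 2.3 kcal/mol.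

Enthalpy comes next: the calculation places the step at a 22.9 kcal/mol barrier in enthalpy above the reactant at its lowest located minimum at ωB97M-V/def2-TZVP//B3LYP-D3(BJ)/def2-SVP in the gas phase. For the geometry level, going from electronic energy to enthalpy at B3LYP-D3(BJ)/def2-SVP in the gas phase lowers the barrier, counted from the reactant at its lowest located minimum, by 2.1 kcal/mol. Free energy is the following kind, and the step now shows a 23.2 kcal/mol barrier in free energy (harmonic, 1 atm) above the reactant at its lowest located minimum at ωB97M-V/def2-TZVP//B3LYP-D3(BJ)/def2-SVP in the gas phase. At the geometry level, going from electronic energy to free energy (harmonic, 1 atm) at B3LYP-D3(BJ)/def2-SVP in the gas phase lowers the barrier, counted from the reactant at its lowest located minimum, by 1.8 kcal/mol.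

In the treatment of low modes after Grimme, each vibration's entropy lies between that of a harmonic oscillator and that of a free rotor, the softer the vibration the closer to the rotor, while zero-point energy and enthalpy stay harmonic. That treatment gives the step a 22.8 kcal/mol barrier in free energy (low modes after Grimme, 1 atm) above the reactant at its lowest located minimum at ωB97M-V/def2-TZVP//B3LYP-D3(BJ)/def2-SVP in the gas phase. Taken on the geometry level alone, going from electronic energy to free energy (low modes after Grimme, 1 atm) at B3LYP-D3(BJ)/def2-SVP in the gas phase lowers the barrier, counted from the reactant at its lowest located minimum, by 2.2 kcal/mol.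

The last setting is the standard state. On the molar scale, the harmonic free energy stands as a 23.2 kcal/mol barrier in free energy (harmonic, 1 M) above the reactant at its lowest located minimum at ωB97M-V/def2-TZVP//B3LYP-D3(BJ)/def2-SVP in the gas phase. With the low modes after Grimme on that same scale, the step has a 22.8 kcal/mol barrier in free energy (low modes after Grimme, 1 M) above the reactant at its lowest located minimum at ωB97M-V/def2-TZVP//B3LYP-D3(BJ)/def2-SVP in the gas phase.

Where does the step lead? Its products are the ylide `C=[S+][C-](c1cccc(Cl)c1)c1cccc(Cl)c1` and `N#N`. The step closes with a -2.4 kcal/mol reaction energy in electronic energy between the minima at the two ends of the path at ωB97M-V/def2-TZVP//B3LYP-D3(BJ)/def2-SVP in the gas phase. The calculation also offers a -1.1 kcal/mol reaction energy in electronic energy between the minima at the two ends of the path at B3LYP-D3(BJ)/def2-SVP in the gas phase.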